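`FC(F)(F)C(F)(F)[C:6](=[CH2:1])[CH2:8][CH2:5][C:7](C(F)(F)C(F)(F)F)=[CH2:2]`

A pentafluoroethyl group sits on each of the two inner alkene carbons, C6 and C7, in the step as drawn: `FC(F)(F)C(F)(F)[C:6](=[CH2:1])[CH2:8][CH2:5][C:7](C(F)(F)C(F)(F)F)=[CH2:2]>>FC(F)(F)C(F)(F)[C:6]([CH2:1][CH2:2][C:7](C(F)(F)C(F)(F)F)=[CH2:5])=[CH2:8]`. Each of those carbons also carries a methylene end, C1 on C6 and C2 on C7, and a chain methylene, C8 on C6 and C5 on C7. C8 and C5 are joined to each other, so the two alkenes stand at the ends of a short chain. Reading the drawing, the new bond C1-C2 forms and C8-C5 breaks. C6-C8 and C5-C7 each rise to a double bond, while C1-C6 and C7-C2 each drop to a single bond.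

The step drawn here, read from left to right, is a Cope rearrangement. The molecules on the two sides of this step are the same, though atoms have changed places: the step is degenerate.

From the structures, the forecaster reasoned that both sides were one compound with the labels permuted. It concluded that no energy should be gained or lost across the step. The forecaster pictured C6 and C7 taking on some radical and more tetrahedral character on the way up. It reasoned that perfluoroalkyl groups would sit better on tetrahedral carbon than on alkene carbon. It argued that they could stabilize partial radical character at the carbon that bears them, which is probably mistaken: perfluoroalkyl groups generally give such a radical little or no stabilization. The forecaster expected the barrier to come out somewhat under that of the parent diene.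

In the calculation the saddle point is a chair: the six atoms of the reacting ring lie roughly as in the chair form of cyclohexane, not as in its boat form. How high is the climb to it? The level is ωB97M-V/def2-TZVP//B3LYP-D3(BJ)/def2-SVP in the gas phase, the energies are given in electronic energy and a barrier is counted from the reactant at its lowest located minimum, unless something else is named. The calculation gives a 31.9 kcal/mol barrier in electronic energy above the reactant at its lowest located minimum at ωB97M-V/def2-TZVP//B3LYP-D3(BJ)/def2-SVP in the gas phase. The blind forecast of 30.0 kcal/mol for the barrier in electronic energy above the reactant at its lowest located minimum at ωB97M-V/def2-TZVP//B3LYP-D3(BJ)/def2-SVP in the gas phase came out 1.9 kcal/mol too low, which counts as a hit.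

That figure is the bare electronic energy, and other kinds of energy can be quoted for the same saddle point. Adding the zero-point term, the step has a 31.2 kcal/mol barrier in electronic energy with zero-point energy above the reactant at its lowest located minimum at ωB97M-V/def2-TZVP//B3LYP-D3(BJ)/def2-SVP in the gas phase. The shift can also be read at the method behind the geometries: going from electronic energy to electronic energy with zero-point energy at B3LYP-D3(BJ)/def2-SVP in the gas phase moves the barrier, counted from the reactant at its lowest located minimum, by 0.7 kcal/mol: the two values count as about the same. Next comes a 30.7 kcal/mol barrier in enthalpy above the reactant at its lowest located minimum at ωB97M-V/def2-TZVP//B3LYP-D3(BJ)/def2-SVP in the gas phase. At the geometry's own method, going from electronic energy to enthalpy at B3LYP-D3(BJ)/def2-SVP in the gas phase lowers the barrier, counted from the reactant at its lowest located minimum, by 1.2 kcal/mol.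

The free energy of activation is the difference in free energy between the saddle point and the starting minimum, the quantity that goes into the rate of a step. For this step the calculation has a 32.7 kcal/mol barrier in free energy (harmonic, 1 atm) above the reactant at its lowest located minimum at ωB97M-V/def2-TZVP//B3LYP-D3(BJ)/def2-SVP in the gas phase. Treating the low modes differently leads to a 32.3 kcal/mol barrier in free energy (low modes after Grimme, 1 atm) above the reactant at its lowest located minimum at ωB97M-V/def2-TZVP//B3LYP-D3(BJ)/def2-SVP in the gas phase. A change of standard state leads to a 32.7 kcal/mol barrier in free energy (harmonic, 1 M) above the reactant at its lowest located minimum at ωB97M-V/def2-TZVP//B3LYP-D3(BJ)/def2-SVP in the gas phase. With both changes made, the step shows a 32.3 kcal/mol barrier in free energy (low modes after Grimme, 1 M) above the reactant at its lowest located minimum at ωB97M-V/def2-TZVP//B3LYP-D3(BJ)/def2-SVP in the gas phase.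

Now the method changes while the structures stay put: with the saddle point and the minima on both sides kept as optimised at B3LYP-D3(BJ)/def2-SVP, the barrier in electronic energy above the reactant at its lowest located minimum in the gas phase comes to 28.0 kcal/mol at B3LYP-D3(BJ)/def2-SVP, 28.0 kcal/mol at B3LYP/6-31G(d), 26.0 kcal/mol at PBE0-D3(BJ)/def2-SVP and 31.9 kcal/mol at ωB97M-V/def2-TZVP. One comparison starts from the method behind the geometries: from B3LYP-D3(BJ)/def2-SVP to B3LYP/6-31G(d)//B3LYP-D3(BJ)/def2-SVP the barrier, counted from the reactant at its lowest located minimum, moves by 0.0 kcal/mol: the two values count as about the same; both barriers are in electronic energy in the gas phase. A second comparison keeps that starting point: with B3LYP-D3(BJ)/def2-SVP as the reference, PBE0-D3(BJ)/def2-SVP//B3LYP-D3(BJ)/def2-SVP gives a barrier, counted from the reactant at its lowest located minimum, that is 2.0 kcal/mol lower, in electronic energy in the gas phase.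

Last comes the far side of the step. The path ends with a reaction energy that comes to 0.0 kcal/mol in electronic energy between the minima at the two ends of the path at ωB97M-V/def2-TZVP//B3LYP-D3(BJ)/def2-SVP in the gas phase. The geometry's own method has a reaction energy that comes to 0.0 kcal/mol in electronic energy between the minima at the two ends of the path at B3LYP-D3(BJ)/def2-SVP in the gas phase. The step also has a reaction energy that comes to 0.0 kcal/mol in electronic energy between the reactant and the product, each at its lowest located minimum at ωB97M-V/def2-TZVP//B3LYP-D3(BJ)/def2-SVP in the gas phase. The blind forecast of 0.0 kcal/mol for the reaction energy in electronic energy between the reactant and the product, each at its lowest located minimum at ωB97M-V/def2-TZVP//B3LYP-D3(BJ)/def2-SVP in the gas phase came out exactly right, which counts as a hit.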